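How high is the barrier in front of the single elementary step drawn below?

The reaction, with labels on the reacting atoms, is `CN1C(=O)/C(=C(/O)N(c2ccc(Cl)cc2)[C:8](=[O:2])[O:7][C:4](C)(C)[CH3:9])c2ccccc2C1=O>>CN1C(=O)/C(=C(/O)N(c2ccc(Cl)cc2)[C:8]([OH:2])=[O:7])c2ccccc2C1=O.C[C:4](C)=[CH2:9]`. In kind, the step is a loss of isobutene from a tert-butyl carbamate.

What has to change? One bond forms and two break: O2-H9 forms, while O7-C4 and C9-H9 break. C8 carries both oxygens, O2 as the carbonyl oxygen and O7 as the link to C4. C4 is the central carbon of the tert-butyl group, and C9, which bears H9, is one of its three methyl carbons. C8 is also bonded to the nitrogen that bears the chlorophenyl ring and the carbon with the hydroxyl group. On the right-hand side, C8-O2 becomes a single bond, C8-O7 turns into a double bond and C4-C9 becomes double.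

Three questions are open. How long is O7-C4 at the saddle? Where does H9 stand between C9 and O2? And how do the bonds around C8 and C4 compare with the two drawn sides?

A stretched bond needs a reference. In the reactant, the calculation finds O7-C4 at 1.47 Å at the path's reactant end and a C9-H9 distance of 1.09 Å at the reactant end of the path. The optimised saddle point has 1.43 Å for O2-H9 and 2.27 Å for O7-C4 and 1.24 Å for C9-H9. For O2-H9 the reference lies on the other side: the product has an O2-H9 separation of 0.98 Å at the product end of the path.

What do these distances mean for the bonding? GFN2-xTB supplied the Wiberg bond orders. The calculation assigns an O7-C4 bond order of 0.15 at the saddle and a C9-H9 bond order of 0.55. The new bond to H9 comes in with an O2-H9 bond order of 0.26. Around C8, the two oxygens show a C8-O2 bond order of 1.37 and a C8-O7 bond order of 1.50. The two carbons of the alkene carry a C4-C9 bond order of 1.37.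

Only the cost remains to be settled. The neural network potential OrbMol v2 gave the energies and structures. The potential was trained to match ωB97M-V with def2-TZVPD. Each electronic energy holds a correction from a small network taught on similar steps at the potential's target DFT level. As for the energies, barriers start from the path's first minimum, as gas-phase free energy (Grimme's treatment of low modes, 298 K, 1 atm). How high is it, then? This step has a 34.0 kcal/mol barrier. And where do the products lie? The two of them come with an 8.9 kcal/mol reaction energy, from one end of the path to the other, where the products lie together as one complex. The path started from one starting conformer. Thermal terms were taken from the uncorrected potential.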